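Both paths start from the same pair of molecules, `CC(=O)[N-:6][N+:8](C)=[CH2:9]` and `C1CC1[C:5]#[CH:7]`, and differ in how the two are joined. In the first molecule N6 carries the acetyl group and a negative formal charge, while N8 carries the methyl group, a positive formal charge and the double bond to C9. The termini N6 and C9 of this chain each need a new partner among the two carbons of the triple bond, C5 with its cyclopropyl group and C7 with its hydrogen. On the substituted carbon at carbon path, C9-C5 and N6-C7 form, and the cyclopropyl-bearing carbon ends up bonded to the methylene carbon in `CC(=O)[N:6]1[CH:7]=[C:5](C2CC2)[CH2:9][N:8]1C`. On the substituted carbon at nitrogen path, C9-C7 and N6-C5 form, and the same carbon ends up bonded to the acylated nitrogen in `CC(=O)[N:6]1[C:5](C2CC2)=[CH:7][CH2:9][N:8]1C`. On each path C9-N8 drops to a single bond, and the triple bond between C5 and C7 becomes a double bond. Each product contains a five-membered ring with two adjacent nitrogen atoms.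

By bond order is meant the Wiberg bond order in the IAO basis, by charge the IAO charge, at B3LYP-D3(BJ)/def2-SVP. How far have the new bonds come at each transition state? How high is each barrier? In what do the two transition states differ?

Following the two molecules inward, the calculation places the new bonds at lengths of 2.28 Å for C9-C5 and 2.27 Å for N6-C7 at the transition state of the substituted carbon at carbon path. The rival saddle point has lengths of 2.11 Å for C9-C7 and 2.55 Å for N6-C5 at the transition state of the substituted carbon at nitrogen path. Which of these two bonds has come further on the rival path? At the transition state of the substituted carbon at nitrogen path, N6-C5 is less advanced than C9-C7. On where each saddle point lies, the transition state is early in both paths.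

Energies come next, and the level is ωB97M-V/def2-TZVP//B3LYP-D3(BJ)/def2-SVP in the gas phase and the energies are given in electronic energy, unless something else is named; a barrier is counted from the separated molecules. For the ring products themselves, the reaction energy in electronic energy between the separate, relaxed molecules of the two sides at ωB97M-V/def2-TZVP//B3LYP-D3(BJ)/def2-SVP in the gas phase on the substituted carbon at carbon path, -62.7 kcal/mol, and that on the substituted carbon at nitrogen path, -62.7 kcal/mol, are about the same. At the saddle points, the calculation finds that from the substituted carbon at carbon path to the substituted carbon at nitrogen path the barrier in electronic energy above the separated molecules at ωB97M-V/def2-TZVP//B3LYP-D3(BJ)/def2-SVP in the gas phase goes down by 3.6 kcal/mol, from 14.1 kcal/mol to 10.5 kcal/mol. The substituted carbon at nitrogen path is favoured over the substituted carbon at carbon path, of the paths computed. Alongside this stands a second comparison: the barrier in electronic energy above the separated molecules at B3LYP-D3(BJ)/def2-SVP in the gas phase on the substituted carbon at nitrogen path, 5.8 kcal/mol, is lower than that on the substituted carbon at carbon path, 9.3 kcal/mol.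

What, then, differs in the charges at the two saddle points? At the methylene terminus, the charge on C9 at the transition state of the substituted carbon at carbon path, -0.16 e, and that at the transition state of the substituted carbon at nitrogen path, -0.16 e, are about the same. The two carbons of the triple bond show C5 with a charge of -0.08 e at the transition state of the substituted carbon at carbon path and C7 with a charge of -0.19 e. On the rival path the same two atoms show C5 with a charge of 0.00 e at the transition state of the substituted carbon at nitrogen path and C7 with a charge of -0.26 e. At the nitrogen terminus, the charge on N6 at the transition state of the substituted carbon at carbon path, -0.31 e, is more positive than that at the transition state of the substituted carbon at nitrogen path, -0.36 e. Does the charge on N6 go along with the barrier here?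

In this pair the lower barrier in electronic energy above the separated molecules at ωB97M-V/def2-TZVP//B3LYP-D3(BJ)/def2-SVP in the gas phase goes with the more negative charge on N6 at the transition state.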